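`COC[C@H:1](C)[C:5](=O)[N:6]=[N+:3]=[N-:7]>>COC[C@H:1](C)[N:6]=[C:5]=O.[N:3]#[N:7]`

`CN(C)C(=O)[C@@H:1](C)[C:5](=O)[N:6]=[N+:3]=[N-:7]>>CN(C)C(=O)[C@@H:1](C)[N:6]=[C:5]=O.[N:3]#[N:7]`

As drawn, from left to right, either reaction is a Curtius rearrangement.

The single change between the two structures is the group on C1: a methoxymethyl group in the methoxymethyl member, drawn first, and a dimethylcarbamoyl group in the dimethylcarbamoyl member, drawn second. In the methoxymethyl member, a methylene carbon is bonded to C1 and carries a methoxy oxygen. In the dimethylcarbamoyl member, a carbonyl carbon is bonded to C1 and carries a dimethylamino nitrogen. Each reactant is an acyl azide: C1, which also bears a hydrogen and a methyl group, is a stereocentre bonded to the carbonyl carbon C5, and C5 is bonded to the azide chain of N6, N3 and N7. In both reactions, C1-N6 forms, while C1-C5 and N6-N3 break. C5-N6 rises to a double bond, and N3-N7 becomes a triple bond. The varied group stands directly on C1, the atom at which one bond forms and another breaks, and its own bonds stay as drawn. The products of each reaction are dinitrogen, from N3 and N7, and an isocyanate in which N6 is bonded to both C1 and C5.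

The numbers compared are electronic energies in the gas phase; the energies at both levels rest on the geometries optimised at B3LYP-D3(BJ)/def2-SVP; gaps of 1.0 kcal/mol or less are left uncalled; either member's barrier starts from the reactant at its lowest located minimum. The methoxymethyl member comes to a barrier of 36.7 kcal/mol at B3LYP/def2-SVP, the dimethylcarbamoyl member to one of 34.4 kcal/mol; the gap is 2.3 kcal/mol, and the lower barrier is the dimethylcarbamoyl member's. For the methoxymethyl member the barrier at B3LYP-D3(BJ)/def2-SVP is 35.7 kcal/mol, for the dimethylcarbamoyl member it is 34.7 kcal/mol: 1.0 kcal/mol apart, and so too close to call. Set against B3LYP/def2-SVP, B3LYP-D3(BJ)/def2-SVP moves the methoxymethyl member's barrier by -1.0 kcal/mol and the dimethylcarbamoyl member's by +0.3 kcal/mol; the gap between the two, counted as the dimethylcarbamoyl member's barrier less the methoxymethyl member's, changes from -2.3 kcal/mol to -1.0 kcal/mol, by 1.3 kcal/mol. Taking the counted pairs of the class together, 238 pairs of 183 reactions, by size, the median move is 0.4 kcal/mol for a barrier and 0.2 kcal/mol for a gap, and eight gaps of ten move by 1.0 kcal/mol or less; of the 111 pairs whose gap is called at B3LYP/def2-SVP, the order at B3LYP-D3(BJ)/def2-SVP is the same in 90, the reverse in none and too close to call in 21; the class's count takes in this pair too. Turning to a further pair of the class, carry the gap over from B3LYP/def2-SVP to B3LYP-D3(BJ)/def2-SVP unchanged and allow 1.0 kcal/mol, which covers eight cases of ten; against a gap's 0.2 kcal/mol, a barrier's own median move is 0.4 kcal/mol: twice as much or more; these numbers are on the change of level alone, not on how true either level is. For this pair the gap's move is 1.3 kcal/mol: beyond the 1.0 kcal/mol that covers eight cases of ten; and the order that is called at B3LYP/def2-SVP cannot be called at B3LYP-D3(BJ)/def2-SVP.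

How often such an estimate holds was counted on some computed cases of the class; for further cases it may hold less often.

B3LYP-D3(BJ)/def2-SVP puts the barriers too high: on the same geometries ωB97M-V/def2-TZVP gives 27.9 kcal/mol for the methoxymethyl member and 27.8 kcal/mol for the dimethylcarbamoyl member.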